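Notes to self, starting at the reactant end, where every bond is still as drawn. The two partners are `C/[N:9]=[CH:2]\N` and `[H]/N=[CH:7]\[O:3]N`. In the amidine partner, N9 carries a methyl group and is doubly bonded to C2, and C2 carries an amino group. In the other partner, C7 is doubly bonded to an imine nitrogen that bears a hydrogen, and C7 is singly bonded to O3, which in turn holds an amino group. The product is `[H]/N=[CH:7]\[N:9](C)[CH:2](N)[O:3]N`.

Reading off the drawings: N9-C7 forms, C2-O3 forms, C7-O3 breaks, and C2-N9 drops to a single bond. So the aminooxy group leaves C7 and ends up on C2, while N9 takes its place on C7. The reacting atoms N9, C7, O3 and C2 make a ring of four atoms at the transition state.

Questions to carry along the path. Where in the stretch of bond changes does the transition state lie? How high is it? Do the two new bonds change together or one after the other? And where does O3 stand while it passes from one carbon to the other?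

Conventions, so I do not mix things up when I reread this: bond orders are Wiberg bond orders in the IAO basis, and energies are given in electronic energy at B3LYP-D3(BJ)/def2-SVP in the gas phase, unless something else is named, and a barrier is counted from the complex of the two partners.

The place to look at is the top of the path, with an eye on O3 and its distances to both carbons, and on how N9 stands to C7. The calculation finds that at 49% of the stretch of the path in which the bonds change the electronic energy at B3LYP-D3(BJ)/def2-SVP in the gas phase is 37.7 kcal/mol above the complex of the two partners, with N9-C7 at 1.50 Å (bond order 0.86), C2-O3 at 2.39 Å (0.13), C7-O3 at 1.87 Å (0.43). As for the position, the transition state lies at 49% of the stretch of the path in which the bonds change. Counted by the bonds themselves, judged by how far the bond changes have come, the transition state is central.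

The height of this saddle point comes out as a barrier in electronic energy above the complex of the two partners at B3LYP-D3(BJ)/def2-SVP in the gas phase that comes to 37.7 kcal/mol. A single-point check on the same geometry has a barrier in electronic energy above the complex of the two partners at ωB97M-V/def2-TZVP//B3LYP-D3(BJ)/def2-SVP in the gas phase that comes to 40.5 kcal/mol.

Next thing to watch, on the product side of the top: the O3 end of the ring. What are its distances to C2 and C7 there, and what is the energy? Computed, at 75% of the stretch of the path in which the bonds change the electronic energy at B3LYP-D3(BJ)/def2-SVP in the gas phase is 31.3 kcal/mol above the complex of the two partners, with N9-C7 at 1.44 Å (bond order 0.98), C2-O3 at 2.05 Å (0.42), C7-O3 at 2.21 Å (0.16).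

Now the question of sequence for the two new bonds. Along the path N9-C7 changes before C2-O3. The same question for the two bonds at O3: along the path C7-O3 changes before C2-O3.

Last, is there a resting place for O3 between the two carbons? On the overall form of the profile, the path runs in two stages through a single transition state, with no minimum between them.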